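`C/[N+:1]([CH2-:9])=[CH:6]/C#N.C[CH:8]=[CH2:4]`

Both reactions start from the same ylide, `[CH2-:9]/[N+:1](C)=[CH:6]\C#N`, in which N1 carries a methyl group and lies between the methylene carbon C9 and the carbon C6 that bears the cyano group. The partner is an alkene with the carbons C4 and C8. In the methyl member it is `[CH2:4]=[CH:8]C`, in the trifluoromethyl member `[CH2:4]=[CH:8]C(F)(F)F`. C6-C4 forms and C9-C8 forms, which gives a five-membered ring, `C[C@@H]1C[C@H](C#N)N(C)C1` or `CN1C[C@@H](C(F)(F)F)C[C@H]1C#N`.

Where does the change sit? The varied group stands on C8, an atom that takes up a new bond. C4, the other alkene carbon, has only hydrogens in both members.

What would one expect from that? The forecaster reasoned that the ylide reacts mainly by giving electron density to the alkene. It reasoned that a methyl group would do nothing much for this, while a trifluoromethyl group should pull density out of the double bond. The forecaster expected the trifluoromethyl member to have the lower barrier, by a clear margin.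

A word on the energies comes before the answer: unless something else is named, an energy here is an electronic energy at ωB97M-V/def2-TZVP on geometries from B3LYP-D3(BJ)/def2-SVP in the gas phase, and a barrier is counted from the separated molecules. On the order of the two members, the blind forecast that the trifluoromethyl member would have the lower barrier holds: the barrier in electronic energy above the separated molecules at ωB97M-V/def2-TZVP//B3LYP-D3(BJ)/def2-SVP in the gas phase for the trifluoromethyl member, -0.4 kcal/mol, is lower than that for the methyl member, 3.5 kcal/mol. The barrier in electronic energy above the separated molecules at ωB97M-V/def2-TZVP//B3LYP-D3(BJ)/def2-SVP in the gas phase of the trifluoromethyl member lies 3.9 kcal/mol below that of the methyl member. As to the size of that difference, the blind forecast of 2.5 kcal/mol for the gap by which the trifluoromethyl member would lie below the other, both barriers taken in electronic energy above the separated molecules at ωB97M-V/def2-TZVP//B3LYP-D3(BJ)/def2-SVP in the gas phase, came out 1.4 kcal/mol too small, which counts as a hit.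

How do the saddle points look? Both are exo. The bond to ask about at once is C9-C8, the one that ends at the substituted carbon. In the optimised structures, C9-C8 at the transition state of the methyl member, 2.31 Å, is shorter than that bond at the transition state of the trifluoromethyl member, 2.42 Å. The other new bond ends at C4, one atom away from the varied group, and here the two members are about the same in the C6-C4 distance and the share of its change in bond order that C6-C4 has made, all at the transition state.

How far has the bond at C8 come in bond order? For this, the bond orders are of Wiberg's kind, in the IAO basis, at B3LYP-D3(BJ)/def2-SVP. In the first case C9-C8 has made 31% of its change in bond order at the transition state of the methyl member, and in the second C9-C8 has made 26% of its change in bond order at the transition state of the trifluoromethyl member. Within the second saddle point, at the transition state of the trifluoromethyl member, C9-C8 and C6-C4 are about equally far along. On the place along the path, the transition state is early in both members.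

Where does each step end? The calculation finds that the reaction energy in electronic energy between the separate, relaxed molecules of the two sides at ωB97M-V/def2-TZVP//B3LYP-D3(BJ)/def2-SVP in the gas phase for the methyl member, -63.2 kcal/mol, is higher than that for the trifluoromethyl member, -66.0 kcal/mol.

Which C9-C8 distance goes with which barrier in this pair?

In this pair the lower barrier in electronic energy above the separated molecules at ωB97M-V/def2-TZVP//B3LYP-D3(BJ)/def2-SVP in the gas phase goes with the longer C9-C8 distance at the transition state.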